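Let us put the two structures on the board and take our time: `O=[N+]([O-])/[CH:5]=[CH:6]/[CH:2]=[CH2:7].CC(=O)/[CH:1]=[CH:9]/C(F)(F)F>>CC(=O)[C@H:1]1[CH2:7][CH:2]=[CH:6][C@@H:5]([N+](=O)[O-])[C@@H:9]1C(F)(F)F`.

The forecaster thought at once of the electronic matching. It reasoned that the nitro group would strip electron density from the four-carbon chain, and that the acetyl and trifluoromethyl groups would do the same to the other molecule. Neither molecule would then be a good donor toward the other. The forecaster concluded that this mismatch would weaken the orbital interaction and push the barrier up.

The forecaster then turned to the two contacts and expected them to be unequal. It reasoned that C5-C9 would link two substituted carbons and would stay long at the transition state. C7-C1 should be the shorter and more developed contact, since C7 would be an unsubstituted end and the acetyl group on C1 would conjugate with the developing bond. The forecaster judged that bond formation would be underway at both ends yet incomplete, and that the transition state would be central.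

Now let us read the drawing again, slowly. The step drawn here, read from left to right, is a Diels-Alder reaction. Partner A is `[CH2:7]=[CH:2]/[CH:6]=[CH:5]/[N+](=O)[O-]`, which bears C2, C5, C6 and C7, and partner B is `CC(=O)/[CH:1]=[CH:9]/C(F)(F)F`, which bears C1 and C9. C7 joins C1 and C5 joins C9, so C7-C1 and C5-C9 form and a ring of six carbons closes. C2-C6 rises to a double bond. C7-C2 and C6-C5 drop to single bonds, and C1-C9 drops to a single bond too.

What does the path do with all of this? Along the path the bonds change in one stage. At the saddle point we find a single imaginary frequency of 421i cm-1.

Next we want energies, so we fix our terms. The setting, unless another is named: electronic energy, ωB97M-V/def2-TZVP//B3LYP-D3(BJ)/def2-SVP, the gas phase, with a barrier measured from the separated molecules. For the step as a whole, the calculation has a -47.3 kcal/mol reaction energy between the separate, relaxed molecules of the two sides, in electronic energy at ωB97M-V/def2-TZVP//B3LYP-D3(BJ)/def2-SVP in the gas phase.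

Let us look at the frontier orbitals of the two partners. Here the gap from the HOMO of partner A to the LUMO of partner B at B3LYP-D3(BJ)/def2-SVP, 5.2 eV, is larger than the gap from the HOMO of partner B to the LUMO of partner A at B3LYP-D3(BJ)/def2-SVP, 4.5 eV.

What goes into the climb? Let us split it by partner: the 19.4 kcal/mol of electronic energy to distort partner A, the 11.3 kcal/mol of electronic energy to distort partner B and the electronic interaction energy of -21.7 kcal/mol between them add up to the barrier of 9.0 kcal/mol in electronic energy above the separated molecules at B3LYP-D3(BJ)/def2-SVP in the gas phase.

Now we ask how high the saddle point stands on each method. Level after level on the same structures (the saddle point and the minima on both sides, from B3LYP-D3(BJ)/def2-SVP), the barrier in electronic energy above the separated molecules in the gas phase reads 9.0 kcal/mol at B3LYP-D3(BJ)/def2-SVP, 13.4 kcal/mol at M06-2X/6-311+G(d,p), 11.0 kcal/mol at M06-2X/6-31G(d), 16.1 kcal/mol at M06-2X/def2-TZVP and 16.6 kcal/mol at ωB97M-V/def2-TZVP. The blind forecast of 27.0 kcal/mol for the barrier in electronic energy above the separated molecules at ωB97M-V/def2-TZVP//B3LYP-D3(BJ)/def2-SVP in the gas phase was 10.4 kcal/mol too high.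

On to the geometry of the saddle point, one contact at a time. The optimised structure has C7-C1 at 2.33 Å at the transition state. The forecast of 2.12 Å for C7-C1 was 0.21 Å too short.

We move across the ring to the second contact. There the structure has C5-C9 at 2.20 Å. The forecast of 2.45 Å for C5-C9 was 0.25 Å too long.

We need one more yardstick for the last question on the board: bond orders are Wiberg bond orders in the IAO basis and charges are IAO charges, at B3LYP-D3(BJ)/def2-SVP.

How far have the new bonds come? The saddle point carries a bond order of 0.30 for C7-C1 at the transition state and a bond order of 0.37 for C5-C9. Put on a scale of their whole change, C7-C1 stands at 31% of its change in bond order, and C5-C9 stands at 38% of its change in bond order. On average the two forming bonds stand at 35% of their change in bond order. We write beside these a synchronicity of 0.91 at the transition state.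

Where, then, does the saddle point sit along the path? The blind forecast that the transition state would be central does not hold: the transition state is early.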